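Here is the step on the board, so read it slowly with me: `c1coc([SiH2:4][CH2:9][C:1]#[N:6])c1>>c1coc([SiH2:4][N:6]=[C:1]=[CH2:9])c1`. What sits on the reacting atoms? On the left, Si4 carries a furan ring and two hydrogens, and it is also bonded to C9, a methylene carbon. C9 is bonded to C1, the carbon of the cyano group, and C1 is triple-bonded to N6.

Now the right side. Si4 keeps its furan ring and its two hydrogens, but its remaining neighbour is N6. N6 is double-bonded to C1, and C1 is double-bonded to C9, now a methylene end. What has to change? The Si4-N6 bond forms and the Si4-C9 bond breaks. C9-C1 rises to a double bond, and C1-N6 drops from a triple to a double bond.

The step drawn here, read from left to right, is a 1,3 shift of silicon from carbon to nitrogen in alpha-silyl nitriles.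

The saddle point and the minima on both sides were optimised at B3LYP-D3(BJ)/def2-SVP, and each of the other levels you meet today is a single point on those geometries. How high is this saddle point? And how far does that number differ from level to level? You need one convention to begin: read every energy as electronic energy at B3LYP-D3(BJ)/def2-SVP in the gas phase unless the sentence names something else, and every barrier as measured from the reactant at its lowest located minimum.

Let us take the shifts ahead of the barriers, starting with the two levels that share the basis set of the geometry's own level. Going from B3LYP-D3(BJ)/def2-SVP to PBE0-D3(BJ)/def2-SVP//B3LYP-D3(BJ)/def2-SVP, in electronic energy in the gas phase, lowers the barrier, counted from the reactant at its lowest located minimum, by 1.7 kcal/mol. What about the second of those two? Going from B3LYP-D3(BJ)/def2-SVP to ωB97X-D/def2-SVP//B3LYP-D3(BJ)/def2-SVP, in electronic energy in the gas phase, raises the barrier, counted from the reactant at its lowest located minimum, by 2.1 kcal/mol. The remaining level differs in both functional and basis set. Going from B3LYP-D3(BJ)/def2-SVP to M06-2X/def2-TZVP//B3LYP-D3(BJ)/def2-SVP, in electronic energy in the gas phase, lowers the barrier, counted from the reactant at its lowest located minimum, by 4.5 kcal/mol.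

Now the barriers themselves, in the same order. Carrying Si4 from C9 to N6 takes a 52.9 kcal/mol barrier at B3LYP-D3(BJ)/def2-SVP in the gas phase, in electronic energy, above the reactant at its lowest located minimum. The next level assigns the same saddle point a 51.2 kcal/mol barrier at PBE0-D3(BJ)/def2-SVP//B3LYP-D3(BJ)/def2-SVP in the gas phase, in electronic energy, above the reactant at its lowest located minimum. Then comes a 55.0 kcal/mol barrier at ωB97X-D/def2-SVP//B3LYP-D3(BJ)/def2-SVP in the gas phase, in electronic energy, above the reactant at its lowest located minimum. The step closes this series with a 48.4 kcal/mol barrier at M06-2X/def2-TZVP//B3LYP-D3(BJ)/def2-SVP in the gas phase, in electronic energy, above the reactant at its lowest located minimum.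

What about the two ends of the step, the reactant and the product? The calculation arrives at an 8.4 kcal/mol reaction energy at B3LYP-D3(BJ)/def2-SVP in the gas phase, in electronic energy, between the reactant and the product, each at its lowest located minimum. Going through the levels in the same order, you next find a 9.4 kcal/mol reaction energy at PBE0-D3(BJ)/def2-SVP//B3LYP-D3(BJ)/def2-SVP in the gas phase, in electronic energy, between the reactant and the product, each at its lowest located minimum. Then you have an 11.0 kcal/mol reaction energy at ωB97X-D/def2-SVP//B3LYP-D3(BJ)/def2-SVP in the gas phase, in electronic energy, between the reactant and the product, each at its lowest located minimum. And you finish with an 8.1 kcal/mol reaction energy at M06-2X/def2-TZVP//B3LYP-D3(BJ)/def2-SVP in the gas phase, in electronic energy, between the reactant and the product, each at its lowest located minimum.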